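Worked case, kept for my own later use. The forecaster had the structures, the bonds that change, the level, the medium and the question, and it had no number of the calculation. The reaction as drawn: `COc1c(cccc1)CNC(=O)c1ccc2[c:7](nccc2n1)[Cl:4].c1(F)cc[c:3]([O-:9])cc1>>[O:9]([c:3]1ccc(cc1)F)[c:7]1c2ccc(nc2ccn1)C(NCc1c(OC)cccc1)=O.[Cl-:4]`. The change drawn is an attack of an anion on a halogen-bearing aromatic carbon. In the substrate C7 carries Cl4. In the 4-fluorophenoxide O9 is the anionic oxygen on C3. In the product O9 is bonded to both C7 and C3, and Cl4 is chloride. So C7-O9 forms and C7-Cl4 breaks.

The forecaster expected C7 to be strongly activated. It reasoned that the neighbouring ring nitrogen would take up negative charge. It reasoned that the second ring and the carboxamide group would spread that charge further, but it was mistaken about the carboxamide, which sits on a carbon that the charge does not reach by resonance. The forecaster thought the 4-fluorophenoxide a fairly weak nucleophile. It expected the oxygen to need a close approach to C7 before enough charge could pass into the ring. Chloride should be a good leaving group, and the forecaster pictured a transition state with C7-Cl4 clearly stretched. It reasoned that early departure of chloride should make up for what the ring gives up at C7.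

The barrier called for a separate balance. The forecaster argued that reaching C7 would partly cost the phenoxide oxygen its contact with the amide hydrogen. It expected that cost to push the barrier up. It expected the activated ring and the bare anion to push the other way. The forecaster concluded with a single figure for the barrier from that balance.

Behind both geometries and energies stands OrbMol v2 (a neural network potential). One convention to remember: numbers mean gas-phase free energy (low modes treated after Grimme, at 298 K and 1 atm), counted from the two partners' complex, unless noted. Wiberg bond orders and charges stem from GFN2-xTB.

How high is the step? The step has a 13.6 kcal/mol barrier. The blind forecast of 14.0 kcal/mol for the barrier proved 0.4 kcal/mol too high. The energy balance of the step comes with a reaction energy that comes to -16.9 kcal/mol between the minima at either end, where the products remain together as one complex. A single starting conformer underlies the barrier.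

Now the geometry, oxygen side to begin with. The saddle point shows C7-O9 at 1.86 Å at the saddle point. The forecast of 1.90 Å for C7-O9 turned out 0.04 Å too long. The oxygen side also has a bond order of 0.43 for C7-O9 and a bond order of 1.22 for C3-O9. For comparison, the computed structure shows C7-O9 measuring 1.35 Å at the path's end.

The leaving side shows a bond order of 0.90 for C7-Cl4 at the transition state. The computation gives a C7-Cl4 length of 1.76 Å in the path's first minimum and C7-Cl4 at 1.79 Å in the transition structure. The guess of 2.10 Å for C7-Cl4 ended up 0.31 Å too long. The potential imitates ωB97M-V/def2-TZVPD. A shift fitted to DFT on steps of this kind lowered the energy of the saddle point by three tenths of a kcal/mol.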